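Notes to self on the ring closure `N[C:7](=[O:6])/[C:3](O)=[CH:2]/O>>N[C:7]1=[C:3](O)[CH:2](O)[O:6]1`. What the forecaster could see: the open chain `NC(=O)/C(O)=C/O`, the closed product `NC1=C(O)C(O)O1`, the bonds that change, the level and the medium. What it could not see: any energy, any length, any bond order from the calculation.

Reading the drawings. O6 is the carbonyl oxygen on C7, and C7 also carries the amino group. C3 bears a hydroxyl group, and C2 bears a hydrogen and the other hydroxyl group. C2-O6 forms, and the product as drawn is a ring of four atoms: C7, C3, C2 and O6. C3-C2 drops to a single bond, C7-C3 rises to a double bond, and C7-O6 drops to a single bond. Nothing is drawn as breaking.

Now the forecast. The forecaster reasoned that the open chain is a conjugated system stabilised from end to end, and that it would resist being twisted. The forecaster thought the small ring would be costly to build, and that the amino and hydroxyl groups on the new double bond would give back only part of that cost. It reasoned that the twist bringing O6 over C2 would break up the conjugation ahead of any bonding gain, so the barrier should be high. The forecaster concluded that the closure should run against the energy, so the transition state should look like the ring and come late. The new bond was expected to be already fairly short there, though still beyond an ordinary single bond.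

Then the calculation, starting with geometry. At the saddle point the reacting atoms form a ring of four atoms, and the path has a single stage. The optimised structure has C2-O6 at 1.90 Å at the transition state, to be set beside C2-O6 at 1.52 Å at the product end of the path. The blind forecast of 1.95 Å for C2-O6 at the transition state was 0.05 Å too long, which counts as a hit.

Energies next, with the convention up front: barriers are counted from the minimum at the reactant end of the path; unless something else is named they are given in electronic energy, in the gas phase, at ωB97M-V/def2-TZVP//B3LYP-D3(BJ)/def2-SVP. Between the two ends the calculation finds a 41.6 kcal/mol reaction energy in electronic energy between the minima at the two ends of the path at ωB97M-V/def2-TZVP//B3LYP-D3(BJ)/def2-SVP in the gas phase. For the climb I note two other functionals, namely a barrier of 53.7 kcal/mol in electronic energy above the minimum at the reactant end of the path at B3LYP-D3(BJ)/def2-SVP in the gas phase and a barrier of 54.1 kcal/mol in electronic energy above the minimum at the reactant end of the path at M06-2X/def2-TZVP//B3LYP-D3(BJ)/def2-SVP in the gas phase. The reference value is a barrier of 51.8 kcal/mol in electronic energy above the minimum at the reactant end of the path at ωB97M-V/def2-TZVP//B3LYP-D3(BJ)/def2-SVP in the gas phase. On that height, the blind forecast of 42.0 kcal/mol for the barrier in electronic energy above the minimum at the reactant end of the path at ωB97M-V/def2-TZVP//B3LYP-D3(BJ)/def2-SVP in the gas phase was 9.8 kcal/mol too low.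

Last question: how far have the bonds come at the top? A definition for the notes: by bond order is meant the Wiberg bond order in the IAO basis, by charge the IAO charge, at B3LYP-D3(BJ)/def2-SVP. The ring bonds show C2-O6 with a bond order of 0.48 at the transition state, C3-C2 with a bond order of 1.11 and C7-C3 with a bond order of 1.38. The old carbonyl shows C7-O6 with a bond order of 1.23. In terms of progress, C2-O6 stands at 58% of its change in bond order. As for where the saddle point sits on the path, the blind forecast that the transition state would be late does not hold: the saddle point is central.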